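Student: My notes quote several different values for the barrier of this cycloaddition; which one is the barrier?

Tutor: All of them belong to one saddle point, so let us begin with the structures. The diene `[CH2:1]=[CH:4]/[CH:2]=[CH:7]/C(F)(F)F` carries a trifluoromethyl group on C7, while its other end, C1, is a plain methylene. In the dienophile `N#C/[CH:3]=[CH:9]/Cl` the cyano group sits on C3 and the chlorine on C9. C1-C9 forms and C7-C3 forms, which closes the six-membered ring of `N#C[C@H:3]1[C@H:7](C(F)(F)F)[CH:2]=[CH:4][CH2:1][C@@H:9]1Cl`. C4-C2 rises to a double bond, while C1-C4, C2-C7 and C3-C9 drop to single bonds.

Somebody who saw the structures alone made a forecast. The forecaster reasoned that the trifluoromethyl group would leave the diene poor in electrons. It reasoned that a dienophile with a cyano group would then be a poorly matched partner. The forecaster thought that joining two substituted carbons would cost extra, so the barrier was expected to lie above that of a well-matched pair. For the reaction energy the forecaster argued that trading two pi bonds for two sigma bonds should release energy. It reasoned that three neighbouring substituents and the lost conjugation would trim that release.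

Now a convention is needed: energies are given in electronic energy at ωB97M-V/def2-TZVP//B3LYP-D3(BJ)/def2-SVP in the gas phase, unless something else is named, and a barrier is counted from the separated molecules. For the exo saddle point the calculation gives a barrier in electronic energy above the separated molecules at ωB97M-V/def2-TZVP//B3LYP-D3(BJ)/def2-SVP in the gas phase that comes to 21.3 kcal/mol. The blind forecast of 24.0 kcal/mol for the barrier in electronic energy above the separated molecules at ωB97M-V/def2-TZVP//B3LYP-D3(BJ)/def2-SVP in the gas phase came out 2.7 kcal/mol too high. The product side shows a reaction energy in electronic energy between the separate, relaxed molecules of the two sides at ωB97M-V/def2-TZVP//B3LYP-D3(BJ)/def2-SVP in the gas phase that comes to -46.6 kcal/mol. On that energy, the blind forecast of -33.0 kcal/mol for the reaction energy in electronic energy between the separate, relaxed molecules of the two sides at ωB97M-V/def2-TZVP//B3LYP-D3(BJ)/def2-SVP in the gas phase came out 13.6 kcal/mol too high.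

Next, the kind of energy. Zero-point energy is the vibrational energy that a molecule keeps even in its lowest state. With it included one finds a barrier in electronic energy with zero-point energy above the separated molecules at ωB97M-V/def2-TZVP//B3LYP-D3(BJ)/def2-SVP in the gas phase that comes to 23.0 kcal/mol. The thermal step is next: going from electronic energy to enthalpy at B3LYP-D3(BJ)/def2-SVP in the gas phase moves the barrier, counted from the separated molecules, by 0.8 kcal/mol, which counts as about the same. Then comes a barrier in free energy (harmonic, 1 atm) above the separated molecules at ωB97M-V/def2-TZVP//B3LYP-D3(BJ)/def2-SVP in the gas phase that comes to 36.3 kcal/mol. With the low modes treated differently the same saddle point has a barrier in free energy (low modes after Grimme, 1 atm) above the separated molecules at ωB97M-V/def2-TZVP//B3LYP-D3(BJ)/def2-SVP in the gas phase that comes to 37.1 kcal/mol. Changing the standard state as well leaves a barrier in free energy (low modes after Grimme, 1 M) above the separated molecules at ωB97M-V/def2-TZVP//B3LYP-D3(BJ)/def2-SVP in the gas phase that comes to 35.2 kcal/mol.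

Finally, the level of theory can be varied: on the geometries optimised at B3LYP-D3(BJ)/def2-SVP, the saddle point's and those of the minima on both sides, the barrier in electronic energy above the separated molecules in the gas phase comes to 14.4 kcal/mol at B3LYP-D3(BJ)/def2-SVP, 16.3 kcal/mol at M06-2X/6-31G(d), 12.7 kcal/mol at PBE0-D3(BJ)/def2-SVP, 21.0 kcal/mol at ωB97X-D/6-311+G(d,p) and 21.3 kcal/mol at ωB97M-V/def2-TZVP.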